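Student: How close does a forecast from the structures alone come to the calculated transition state of this step?

Tutor: The forecaster could see the structures, the bonds that change and the question asked; it could see no number of the calculation. Here is the step as drawn: `C[N:8](CC(C)C)Cc1ccc(cc1)[C@@H]1CCCN(C)C1.c1(ccc(cc1)F)[CH2:6][Br:4]>>CC(C)C[N@@+:8](C)(Cc1ccc([C@@H]2CCCN(C)C2)cc1)[CH2:6]c1ccc(F)cc1.[Br-:4]`

The step is an SN2 attack on an alkyl halide by a tertiary amine.

Read the drawing slowly. N8 of the substrate bears a methyl group, an isobutyl group and a benzyl group. The ring of that benzyl group carries a six-membered ring with a second nitrogen, which takes no part in the bonds that change. C6 of the fluorobenzyl bromide bears Br4 and a ring with fluorine para to C6. Between the two sides, N8-C6 forms and C6-Br4 breaks. The reactants are neutral; the products are a cation with a positive charge on N8 and a bromide anion.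

The forecaster reasoned that two neutral partners turning into a cation and an anion must pay for the separation through electrostatics alone. It expected the benzylic position to ease the barrier, since the ring should tolerate a somewhat cationic transition state. It reasoned that a positive free energy correction should add to the electronic barrier. The forecaster judged the amine a good nucleophile, but it expected the isobutyl and benzyl arms to hinder approach to C6. It reasoned that the benzylic centre and this hindrance should keep N8-C6 long. It reasoned that bromide should be substantially ionised, so C6-Br4 should be strongly stretched.

Now to the calculation. Geometries and energies were produced by a neural network potential named OrbMol v2. A note on reading: gas-phase free energy (low modes treated after Grimme, at 298 K and 1 atm) is meant, counted from the partners' complex, except where stated.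

The calculation gives this step a 30.4 kcal/mol barrier. The blind forecast of 21.0 kcal/mol for the barrier turned out 9.4 kcal/mol too low. The barrier comes from one starting conformer.

Next comes the saddle point itself. On the terms used here, GFN2-xTB supplied the Wiberg bond orders and the charges. The saddle point shows an N8-C6 bond order of 0.37 in the transition state and a C6-Br4 bond order of 0.42. Its three reacting atoms form an angle N8-C6-Br4 of 158° in the transition state.

Take the bond that breaks. The computed structures have C6-Br4 measuring 1.96 Å at the reactant end of the path and C6-Br4 at 2.62 Å at the saddle point. The guess of 2.50 Å for C6-Br4 ended up 0.12 Å too short.

Then the new bond. The computed structures have N8-C6 at 1.54 Å at the product end of the path and N8-C6 at 1.99 Å at the saddle point. The guess of 2.10 Å for N8-C6 proved 0.11 Å too long. The potential was fitted to ωB97M-V/def2-TZVPD.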